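`C[C:7]1(C)[O:6][CH:2]=[C:3]1C(=O)C(F)(F)F>>C[C:7](C)=[C:3](C(=O)C(F)(F)F)[CH:2]=[O:6]`

`C[C:7]1(C)[O:6][CH:2]=[C:3]1c1ccoc1>>C[C:7](C)=[C:3](c1ccoc1)[CH:2]=[O:6]`

One class holds both reactions shown: taken from left to right as drawn, either one is a four-electron ring opening of a 2H-oxete.

One group is the whole change between the two structures: the trifluoroacetyl member carries a trifluoroacetyl group where the 3-furyl member carries a 3-furyl group. On the left-hand side of each reaction stands a four-membered ring of three carbons and one oxygen, and one of those carbons bears two methyl groups. That carbon is C7, bonded to O6 and to C3, while O6 is also bonded to C2, and C2 and C3 share a double bond. On the right-hand side the ring is gone and an open chain stands in its place, with C2 as an aldehyde carbon and O6 as its carbonyl oxygen. The bond changes are the same in both reactions. O6-C7 breaks. O6-C2 rises to a double bond, and C3-C7 rises to a double bond as well, while C2-C3 drops to a single bond. The changed group sits on C3 on both sides, directly on an atom whose bonds change, and C3 is next to C7, one end of the bond that breaks. The trifluoroacetyl group is attached through its carbonyl carbon, the 3-furyl group through a ring carbon.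

Either member's reaction energy is a difference between the reactant and the product, each at its lowest located minimum: right-hand side less left-hand side; at neither level is a structure relaxed again: reactants and products stand as optimised at B3LYP-D3(BJ)/def2-SVP; lower means further towards the negative; at 1.0 kcal/mol or less apart, two reaction energies are too close to call; neither the kind of energy nor the medium changes: each number is an electronic reaction energy in the gas phase.

The reaction energies at B3LYP/def2-SVP are -12.3 kcal/mol (the trifluoroacetyl member) and -18.9 kcal/mol (the 3-furyl member); the difference comes to 6.6 kcal/mol, and the lower value belongs to the 3-furyl member.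

Taken at B3LYP-D3(BJ)/def2-SVP, the reaction energy is -13.3 kcal/mol in the trifluoroacetyl member's case and -20.0 kcal/mol in the 3-furyl member's; the difference comes to 6.7 kcal/mol, and the lower value belongs to the 3-furyl member.

The difference, the 3-furyl member's reaction energy less the trifluoroacetyl member's, is itself a reaction energy: that of a formal exchange, the 3-furyl member's reaction run forwards and the trifluoroacetyl member's run backwards.

Putting B3LYP-D3(BJ)/def2-SVP in place of B3LYP/def2-SVP shifts the trifluoroacetyl member's reaction energy by -1.0 kcal/mol and the 3-furyl member's by -1.1 kcal/mol; the difference reads -6.6 kcal/mol at B3LYP/def2-SVP and -6.7 kcal/mol at B3LYP-D3(BJ)/def2-SVP and so changes by 0.1 kcal/mol.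

For 368 pairs from 264 reactions of the class, by size, reaction energies shift by 0.6 kcal/mol in the median and differences change by 0.3 kcal/mol; eight in ten differences change by no more than 0.6 kcal/mol; for the 310 pairs that can be ranked at B3LYP/def2-SVP, the ranking at B3LYP-D3(BJ)/def2-SVP is the same in 297, reversed in none and too close to call in 13; this pair was itself counted.

In the case of one more pair from this class, the difference at B3LYP-D3(BJ)/def2-SVP can be put equal to the one at B3LYP/def2-SVP, a rule that is off by 0.6 kcal/mol or less eight times out of ten; in 297 of the 310 ranked pairs the lower member stays the same; for a single reaction energy the median shift is 0.6 kcal/mol, two times the difference's 0.3 kcal/mol or more; whether either level is right in itself, these counts do not say.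

Carried over unchanged, this pair's difference would be off by 0.1 kcal/mol, within the 0.6 kcal/mol allowed; at B3LYP/def2-SVP as at B3LYP-D3(BJ)/def2-SVP, the lower reaction energy belongs to the 3-furyl member.

How often such an estimate holds was counted on some computed cases of the class; for further cases it may hold less often.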